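The ring of four reacting atoms at the saddle point of `C[C:5](=O)[NH2:1].N[CH:3]=[O:9]>>C[C:5](=O)[O:9][CH:3](N)[NH2:1]` holds N1, C3, O9 and C5, in that order round the ring. This step is classed by the bonds that change in it: a carbon-nitrogen bond forms, a carbon-oxygen bond forms, a carbon-nitrogen bond breaks and a carbon-oxygen double bond becomes a single bond; the other members are steps that start from two molecules, taken from a public data set and computed anew, that share this pattern. The class takes in which changing bonds share an atom and leaves out all else in a structure; in size the members go up to 10 non-hydrogen atoms.

What are the two molecules? One, `C[C:5]([NH2:1])=O`, is acetamide: its carbonyl carbon C5 bears a methyl group, a doubly bonded oxygen and the amino nitrogen N1, which carries two hydrogens. The other, `N[CH:3]=[O:9]`, is formamide: its carbonyl carbon C3 bears one hydrogen, an amino group and the doubly bonded oxygen O9. All the atoms of both molecules are drawn with no formal charge.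

Which bonds change, and between which atoms? N1-C3 forms, joining the nitrogen of acetamide to the carbon of formamide. C5-O9 forms, joining the oxygen of formamide to the carbon of acetamide. C5-N1 breaks, and C3-O9 drops to a single bond.

What is new in the product? In `C[C:5](=O)[O:9][CH:3](N)[NH2:1]`, O9 is an ester oxygen with single bonds to C5 and C3. C5 now bears O9 where acetamide had N1. C3 now bears two amino groups on one carbon, N1 with its two hydrogens and the group that came with formamide, beside its hydrogen and O9.

In this class two molecules meet at the saddle point; its barriers here are measured from the separated molecules, at B3LYP-D3(BJ)/def2-SVP, on that level's own geometries and harmonic frequencies, each gas ideal at 1 atm, 298.15 K. To reach a free energy of activation the electronic barrier is corrected for zero-point energy, for thermal enthalpy and, through minus the temperature times its change, for entropy. In free energy the barrier of this step reads 60.8 kcal/mol, in electronic energy 45.5 kcal/mol: they differ by the correction, +15.3 kcal/mol. Taken alone the entropy term amounts to +14.8 kcal/mol; joining two freely moving molecules into one unit at the saddle point trades translation and rotation for vibration. The class is counted over 120 steps: their median correction is +14.0 kcal/mol, and four in five of them fall between +11.8 kcal/mol and +15.4 kcal/mol; the step told here lies inside that range. For a further step of the class: its electronic barrier plus 14.0 kcal/mol, margin 2.2 kcal/mol: enough in at least four of five counted steps. The rule's answer for this step is 59.5 kcal/mol, the calculated barrier 60.8 kcal/mol; they part by 1.3 kcal/mol: inside the margin.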